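`CC[C:4]#[N+:3][O-:2].C[C:5](C1CC1)=[CH2:1]`

Each alkene has a bare methylene end, C1, and a substituted end, C5, which bears a methyl group and one further group: cyclopropyl in `C[C:5](C1CC1)=[CH2:1]`, acetyl in `CC(=O)[C:5](C)=[CH2:1]`. The partner is the same in both, `CC[C:4]#[N+:3][O-:2]`, with the ethyl group on C4 and the formally negative oxygen O2 at the other end of the dipole.

Which bonds must change? The reactions as drawn are `CC[C:4]#[N+:3][O-:2].C[C:5](C1CC1)=[CH2:1]>>CC[C:4]1=[N:3][O:2][C@@:5](C)(C2CC2)[CH2:1]1` for the cyclopropyl member and `CC[C:4]#[N+:3][O-:2].CC(=O)[C:5](C)=[CH2:1]>>CC[C:4]1=[N:3][O:2][C@@:5](C)(C(C)=O)[CH2:1]1` for the acetyl member. Two bonds form, C4-C1 and O2-C5, and a ring of five atoms closes. The varied group stands directly on C5, an atom that gains a bond.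

What should this change do to the barrier? The forecaster reasoned that the acetyl group would pull down the empty orbital of the alkene and strengthen its interaction with the filled orbital of the dipole. The forecaster expected the cyclopropyl group to be a weak donor that would raise the filled orbital of the alkene only slightly and leave it close to a plain alkyl-substituted alkene. It concluded that the acetyl member should have the lower barrier. It also guessed a size for the gap between the two.

The level is ωB97M-V/def2-TZVP//B3LYP-D3(BJ)/def2-SVP in the gas phase, the energies are given in electronic energy and a barrier is counted from the separated molecules, unless something else is named. The order of the two members: the blind forecast that the acetyl member would have the lower barrier holds: the barrier in electronic energy above the separated molecules at ωB97M-V/def2-TZVP//B3LYP-D3(BJ)/def2-SVP in the gas phase for the cyclopropyl member, 12.9 kcal/mol, is higher than that for the acetyl member, 10.3 kcal/mol. The blind forecast of 2.0 kcal/mol for the gap by which the acetyl member would lie below the other, both barriers taken in electronic energy above the separated molecules at ωB97M-V/def2-TZVP//B3LYP-D3(BJ)/def2-SVP in the gas phase, came out 0.6 kcal/mol too small, which counts as a hit. In the calculation, the barrier in electronic energy above the separated molecules at ωB97M-V/def2-TZVP//B3LYP-D3(BJ)/def2-SVP in the gas phase of the cyclopropyl member lies 2.6 kcal/mol above that of the acetyl member. For the same two transition states, the barrier in electronic energy above the separated molecules at B3LYP-D3(BJ)/def2-SVP in the gas phase for the cyclopropyl member, 8.1 kcal/mol, is higher than that for the acetyl member, 5.1 kcal/mol.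

What do the transition states look like? Charges are IAO charges and bond orders are Wiberg bond orders in the IAO basis, at B3LYP-D3(BJ)/def2-SVP. The transition state is early in both members. The two members are about the same in the mean share of their change in bond order that the two forming bonds have made and the charge on C4, all at the transition state.

The varied group stands on C5, at one end of the forming O2-C5 bond. The charge at that carbon is the next thing to look at. Here the charge on C5 at the transition state of the cyclopropyl member, 0.07 e, is more positive than that at the transition state of the acetyl member, -0.01 e. O2, the other end of the same bond, comes to -0.36 e on O2 at the transition state of the cyclopropyl member against -0.34 e on O2 at the transition state of the acetyl member.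

How evenly do the two forming bonds change? The synchronicity at the transition state of the acetyl member, 0.71, is smaller than that at the transition state of the cyclopropyl member, 0.80.

Where does the step end? The reaction energy in electronic energy between the separate, relaxed molecules of the two sides at ωB97M-V/def2-TZVP//B3LYP-D3(BJ)/def2-SVP in the gas phase for the cyclopropyl member, -52.5 kcal/mol, is lower than that for the acetyl member, -50.4 kcal/mol.

The charge on C1 remains, at the methylene end of the forming C4-C1 bond. At this atom, the charge on C1 at the transition state of the acetyl member, -0.28 e, is more positive than that at the transition state of the cyclopropyl member, -0.33 e. Does the barrier go along with the charge on C1 at the transition state?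

In this pair the lower barrier in electronic energy above the separated molecules at ωB97M-V/def2-TZVP//B3LYP-D3(BJ)/def2-SVP in the gas phase goes with the less negative charge on C1 at the transition state.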